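The question asks which bonds change in the step `Cl[C:6]#[N+:2][O-:3].O=[N+]([O-])/[CH:8]=[CH:9]/C1CC1>>O=[N+]([O-])[C@@H:8]1[O:3][N:2]=[C:6](Cl)[C@H:9]1C1CC1` and how high the barrier of this step is.

Chlorine sits on C6, the carbon end of the three-atom chain C6, N2, O3 of the nitrile oxide. As drawn, C6 is joined to N2 by a triple bond, N2 bears a formal positive charge, and O3, at the far end of the chain, bears a formal negative charge. The partner is an alkene. C8 carries the nitro group, C9 carries the cyclopropyl ring, each of these two carbons also holds one hydrogen, and the two groups stand trans across the double bond.

The product shows which ends meet. C6, with its chlorine, is bonded to C9, the carbon with the cyclopropyl ring, and O3 is bonded to C8, the carbon with the nitro group. Two bonds form, C6-C9 and O3-C8. C9-C8 drops to a single bond and C6-N2 drops to a double bond, while O3-N2 is drawn as a single bond on both sides of the arrow. The chlorine, the three-membered ring and the nitro group stay as they are drawn, and no bond to hydrogen changes.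

The atoms then count up as follows. C6 has two neighbours in the reactant and three in the product: chlorine, N2 and C9. O3 has one neighbour in the reactant and two in the product: N2 and C8. N2 and O3 bear no formal charge in the product, and the only formal charges left there lie in the nitro group. The product holds a five-membered ring running C8, O3, N2, C6, C9, and both C8 and C9 are drawn as stereocentres. At the saddle point the reacting atoms form a ring of five atoms.

Energies are electronic, at B3LYP-D3(BJ)/def2-SVP; the barrier is counted from the complex of the two partners; each number in a solvent rests on single points at the gas-phase geometries and is set against the gas phase; 0.5 kcal/mol or less counts as about the same.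

The calculation gives this addition a barrier of 11.3 kcal/mol in the gas phase.

In acetonitrile the conductor-like model raises the barrier by 0.9 kcal/mol and SMD raises it by 0.6 kcal/mol.

In toluene the conductor-like model raises the barrier by 0.4 kcal/mol and SMD raises it by 0.6 kcal/mol: the first counts as about the same as in the gas phase.

Between the two solvents in the conductor-like model the barrier differs by 0.5 kcal/mol, which counts as about the same.

By charge is meant the IAO charge.

The labelled atoms are C6, N2 and O3 of the nitrile oxide and C8 and C9 of the alkene, and the bonds that change at them as drawn are C6-C9, O3-C8, C6-N2 and C9-C8.

At the transition state the labelled atoms bear 0.24 e less charge, signs aside, than at the reactant end of the path.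

Take 100 steps computed alike whose labelled atoms bear over 0.10 e less charge, signs aside, at the transition state: acetonitrile in the conductor-like model lowers the barrier in 31 of them, leaves it about the same in 35 and raises it in 34; this step is among the 34 with the higher barrier; in SMD acetonitrile raises this step's barrier.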